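Let us begin with what the drawing gives you, the groups on and next to the reacting atoms: `C/[C:3]([CH:2]=[CH2:6])=[CH:1]/[C:9](C)=[C:4]=O>>C[C:3]1=[CH:2][CH2:6][C:4](=O)[C:9](C)=[CH:1]1`. As drawn, from left to right, this step is a six-electron ring closure of a dienylketene to a cyclohexa-2,4-dienone. What sits at the two ends of the open chain? At one end stands C4, the ketene carbon, double-bonded to oxygen and to C9. At the other end stands C6, a methylene end, double-bonded to C2. Beside C4, C9 carries a methyl group. C1 bears one hydrogen and links C9 to C3, and C3 carries a methyl group and the vinyl group made of C2 and C6. Which bond forms? C4-C6 joins the two ends. And the chain between them? C4-C9 drops to a single bond, C9-C1 rises to a double bond, C1-C3 drops to a single bond, C3-C2 rises to a double bond, and C2-C6 drops to a single bond. The product has a new ring of six carbons, with C4 now a ketone carbon and C6 a ring methylene. In this class one molecule passes through the saddle point; level, geometries and harmonic frequencies: B3LYP-D3(BJ)/def2-SVP; an ideal gas, 298.15 K, 1 atm; barriers count from the reactant at its lowest located minimum. A free energy of activation holds more than the electronic barrier: the changes in zero-point energy and thermal enthalpy, and the entropy change times minus the temperature. +0.4 kcal/mol: that is the correction of this step, whose barrier is 10.3 kcal/mol in electronic energy and 10.7 kcal/mol in free energy. One molecule keeps its translation and nearly all its rotation: the entropy term alone comes to +1.6 kcal/mol. Counted over 122 of the class's steps, the correction has a median of +1.3 kcal/mol; the middle four fifths reach from +0.5 kcal/mol to +2.1 kcal/mol; the step told here lies under that range. The rule to carry over: electronic barrier plus 1.3 kcal/mol gives the barrier in free energy, within 0.8 kcal/mol for at least four in five counted steps. Here: 10.3 kcal/mol plus 1.3 kcal/mol makes 11.6 kcal/mol, against 10.7 kcal/mol computed: 0.9 kcal/mol apart, outside the margin.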